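Look at the ring of five reacting atoms at the saddle point of this step, `C[Si](C)(C)[N:3]=[N+:6]=[N-:9].NC(=O)[CH:5]=[CH2:7]>>C[Si](C)(C)[N:3]1[N:6]=[N:9][C@@H:5](C(N)=O)[CH2:7]1`: N3, N6 and N9 come from the azide chain, C5 and C7 from the carbon-carbon double bond. What do you have on the left of the arrow? Two separate molecules. One is trimethylsilyl azide, `C[Si](C)(C)[N:3]=[N+:6]=[N-:9]`, an unbranched chain of three nitrogens with the silicon on N3. In that chain N6 bears the formal positive charge and N9 the formal negative one. The other is acrylamide, `[CH2:7]=[CH:5]C(N)=O`, where C5 bears the amide group and one hydrogen, and C7 is a methylene end.

Where can the two molecules join? The chain has two ends, N3 and N9, and the double bond has two ends, C5 and C7. As drawn, N3 joins C7 and N9 joins C5. So two bonds form, N3-C7 and N9-C5, and a ring closes. What has to give way? C7-C5 drops to a single bond, and N3-N6 drops to a single bond as well. N6-N9 is drawn double on both sides of the arrow, and the formal charges on N6 and N9 are gone on the right.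

What do you get, then? You get a five-membered ring of three nitrogens and two carbons, `C[Si](C)(C)[N:3]1[CH2:7][C@H:5](C(N)=O)[N:9]=[N:6]1`, with the nitrogens in a row from N3 through N6 to N9. C5 now carries four different groups: hydrogen, the amide group, N9 and C7. The product is drawn with one configuration at that carbon. Every atom of both molecules is still there, and nothing leaves.

How high is the barrier to this ring closure?

Each number in a solvent rests on single points at the gas-phase geometries, in electronic energy at B3LYP-D3(BJ)/def2-SVP, and is set against the gas phase; the barrier is counted from the complex of the two partners; up to 0.5 kcal/mol counts as about the same. For this step the calculation gives a barrier of 22.0 kcal/mol in the gas phase. In acetonitrile the conductor-like model lowers the barrier by 0.5 kcal/mol and SMD lowers it by 0.8 kcal/mol: the first counts as about the same as in the gas phase. The silicon stays on N3 on both sides of the arrow. In toluene the conductor-like model lowers the barrier by 0.3 kcal/mol and SMD lowers it by 0.8 kcal/mol: the first counts as about the same as in the gas phase. The amide group stays on C5 on both sides of the arrow. In the conductor-like model the barrier comes out about the same in acetonitrile and in toluene: 0.2 kcal/mol apart. The charges are IAO charges. The labelled atoms are the three azide nitrogens N3, N6 and N9 and the two alkene carbons C5 and C7, and at them N3-C7 and N9-C5 form and N3-N6 and C7-C5 each drop to a single bond. Signs aside, the labelled atoms bear 0.30 e less charge at the transition state than at the reactant end of the path. In every 100 steps computed alike whose labelled atoms bear over 0.10 e less charge, signs aside, at the transition state, acetonitrile in the conductor-like model lowers the barrier in 31, raises it in 33 and leaves it about the same in 36: this step belongs to the 36 with about the same barrier; in SMD acetonitrile lowers this step's barrier.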